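Groups at the reacting atoms, straight off the drawing: in `Cl[C:9]([CH:5]=[C:6]=[O:7])=[O:3].COC[CH:2]=[O:1]>>COC[C@H:2]1[O:3][C:9](Cl)=[CH:5][C:6](=[O:7])[O:1]1`, C9 bears a chlorine beside its O3, C5 bears one hydrogen, and C2 bears one hydrogen and a methoxymethyl group.

As drawn, from left to right, this step is a [4+2] cycloaddition of an alpha-oxoketene with a carbonyl compound to a 1,3-dioxin-4-one.

On the left, `[O:7]=[C:6]=[CH:5][C:9](=[O:3])Cl` is a ketene whose C5 end holds a chlorocarbonyl group: O3 is double-bonded to C9, C5 is double-bonded to C6, and C6 is double-bonded to O7. The other reactant, `COC[CH:2]=[O:1]`, is methoxyacetaldehyde, with O1 double-bonded to C2. On the right, `COC[C@@H:2]1[O:1][C:6](=[O:7])[CH:5]=[C:9](Cl)[O:3]1` is a single molecule built on a six-membered ring of C2, O3, C9, C5, C6 and O1.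

Two bonds are new: O3-C2 forms and C6-O1 forms. No pair of bonded atoms comes apart. C9-C5 rises to a double bond, while O3-C9, C5-C6 and C2-O1 each drop to a single bond. C2, an aldehyde carbon on the left, is an acetal carbon on the right, bonded to both O1 and O3 and drawn as a stereocentre. C6, with O7 and O1 on it, is an ester carbon. C9 is now an alkene carbon carrying the chlorine and O3.

Reaction energies are differences between the separate, relaxed molecules of the two sides; one set of geometries, optimised at B3LYP-D3(BJ)/def2-SVP, serves both levels; the energies are electronic, in the gas phase.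

This step's reaction energy reads -23.0 kcal/mol at B3LYP-D3(BJ)/def2-SVP and -16.1 kcal/mol at B3LYP-D3(BJ)/def2-TZVP; that is a shift of +6.9 kcal/mol.

For this class (473 counted steps), the same change of level shifts the reaction energy by +7.6 kcal/mol in the median, by +6.4 kcal/mol to +9.2 kcal/mol in eight of ten; among those counted, this step lies inside that span.

With a further step of this class in hand, add 7.6 kcal/mol to its reaction energy at B3LYP-D3(BJ)/def2-SVP to estimate the one at B3LYP-D3(BJ)/def2-TZVP, give or take 1.6 kcal/mol, that span's farthest reach from its median; it is the shift's spread that the margin measures: how near either level comes to the true value is another matter.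

Worked on this step, -23.0 kcal/mol plus 7.6 kcal/mol makes -15.4 kcal/mol; the value computed at B3LYP-D3(BJ)/def2-TZVP is -16.1 kcal/mol, 0.7 kcal/mol away, inside the margin. This step's reaction energy is better taken from ωB97M-V/def2-TZVP, which on the same geometries gives -23.1 kcal/mol.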